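How far along its reaction path does the saddle point of the step `C[Si](C)(C)O[C:1](/[CH:9]=[CH:8]\[CH:6]=[CH2:7])=[CH2:4]>>C[Si](C)(C)O[C:1]1=[CH:9][CH:8]=[CH:6][CH2:7][CH2:4]1` lie, and where does that place it among the steps of its class?

The bond to be made is C7-C4; no bond is broken outright. Five other bonds change their order, all of them in the chain that links C7 to C4. The step drawn here, read from left to right, is a 6 pi electrocyclic ring closure.

The reactant is an open-chain triene whose six carbons run in the order C4, C1, C9, C8, C6, C7. Its double bonds are drawn at C1-C4, C8-C9 and C6-C7, with the single bonds C9-C1 and C6-C8 between them. The middle double bond, C8-C9, is drawn cis, with C1 and C6 on the same side of it. The two chain ends, C4 and C7, are methylene groups, each with two hydrogens and no substituent. C6, C8 and C9 each carry one hydrogen. The one substituent of the chain stands on C1: a trimethylsilyloxy group, bound through its oxygen, with three methyl groups on silicon. C1 therefore bears no hydrogen, and it is the direct neighbour of C4, one of the two atoms of the new bond. The neighbour of C7, the other atom of that bond, is C6, which carries a hydrogen alone.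

In the step, C7-C4 forms and closes a ring through C1, C9, C8, C6, C7 and C4. C1-C4, C8-C9 and C6-C7 each drop to a single bond, while C9-C1 and C6-C8 each rise to a double bond. Three double bonds in the open chain thus give way to two double bonds in the ring and one new single bond. The product is a cyclohexadiene of six ring carbons, its double bonds C1-C9 and C6-C8 joined through C8-C9, and its two methylene groups C4 and C7 now neighbours in the ring. The oxygen is an enol ether oxygen on both sides of the step. Every hydrogen stays on its carbon, and the trimethylsilyloxy group stays on C1 from end to end.

A bond's progress is the share made of its change in Wiberg bond order from end to end of the path; the energies, electronic, in the gas phase, at B3LYP-D3(BJ)/def2-SVP, count from the minimum at the reactant end of the path. 20.4 kcal/mol up to the saddle point, -26.7 kcal/mol from end to end of the path. The saddle point has C7-C4 at 2.27 Å (bond order 0.43). There the forming bond has come 41% of its way; in its class, 174 steps computed alike, the median is 40% and eight of ten lie between 37% and 41%: this step lies at the upper edge of that span, within a point of its end. Of these steps the half with a reaction energy of -22.7 kcal/mol or under has its saddle points at a median of 41%, the other half at 39%: 2 points apart, the more downhill half the further along, but step by step the tie is weak (a correlation of -0.45 between reaction energy and progress; short of -0.50): in this class the two halves do not part clearly; this step is of the more downhill half. Three classes, computed alike and ordered by their median reaction energies, each with that median and, behind it, the median of how far the bonds have come at its saddle points: 273 steps of the kind a 1,3-dipolar cycloaddition of a nitrile imine to an alkene: -56.0 kcal/mol, 23%; this step's own class, 174 steps: -22.7 kcal/mol, 40%; 382 steps of the kind an azide-tetrazole ring closure: +0.9 kcal/mol, 36%. A next step of this step's class has 3 points to allow for around the class's median: eight of ten or more of its steps keep within that. At the more reliable ωB97M-V/def2-TZVP the median reaction energy for the azide-tetrazole ring closure would be about -5 kcal/mol in place of +0.9 kcal/mol, so over half of the steps counted for it are downhill, not uphill.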